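Notes to self on `C[C:4](=[CH2:1])[CH:7]=[O:5].C1[CH:3]=[CH:6]1>>C[C:4]1=[CH:7][O:5][C@H:6]2C[C@H:3]2[CH2:1]1`. Start with what sits where. In `C[C:4](=[CH2:1])[CH:7]=[O:5]` the methyl group is on C4, the inner carbon of the four-atom chain C1, C4, C7, O5; C1 is a plain methylene end and O5 is the aldehyde oxygen. In `C1[CH:3]=[CH:6]1` the two alkene carbons C3 and C6 share a three-membered ring with one methylene group. Two bonds form, C1-C3 and O5-C6. On the drawn structures C4-C7 rises to a double bond, while C1-C4, C7-O5 and C3-C6 each drop to a single bond. The product `C[C:4]1=[CH:7][O:5][C@H:6]2C[C@H:3]2[CH2:1]1` is a six-membered ring with one oxygen, fused along C3-C6 to the three-membered ring. The reacting atoms form a ring of six atoms at the transition state, and the shape is exo.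

Before any number, the structure-only reasoning. The forecaster reasoned that an enal used as the four-atom partner would normally be reluctant toward a plain alkene. It thought the alkene locked in the small ring should have a weakened double bond. The forecaster expected that this would bring the climb below what an open alkene would need. The forecaster also expected that turning the ring alkene into a saturated three-membered ring would release energy, so that the reaction should run decidedly toward the product. The methyl group on C4 was thought to matter only slightly.

Now the convention for everything below: the level is ωB97M-V/def2-TZVP//B3LYP-D3(BJ)/def2-SVP in the gas phase and the energies are given in electronic energy, unless something else is named; a barrier is counted from the separated molecules. For this saddle point the calculation finds a 19.2 kcal/mol barrier in electronic energy above the separated molecules at ωB97M-V/def2-TZVP//B3LYP-D3(BJ)/def2-SVP in the gas phase. On the height of the climb: the blind forecast of 18.0 kcal/mol for the barrier in electronic energy above the separated molecules at ωB97M-V/def2-TZVP//B3LYP-D3(BJ)/def2-SVP in the gas phase came out 1.2 kcal/mol too low, which counts as a hit. From reactants to product comes a -53.4 kcal/mol reaction energy in electronic energy between the separate, relaxed molecules of the two sides at ωB97M-V/def2-TZVP//B3LYP-D3(BJ)/def2-SVP in the gas phase. The blind forecast of -47.0 kcal/mol for the reaction energy in electronic energy between the separate, relaxed molecules of the two sides at ωB97M-V/def2-TZVP//B3LYP-D3(BJ)/def2-SVP in the gas phase came out 6.4 kcal/mol too high.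

The same saddle point carries other values once the level changes: on the geometries optimised at B3LYP-D3(BJ)/def2-SVP, the saddle point's and those of the minima on both sides, the barrier in electronic energy above the separated molecules in the gas phase comes to 12.4 kcal/mol at B3LYP-D3(BJ)/def2-SVP, 17.9 kcal/mol at B3LYP/6-31G(d), 18.1 kcal/mol at M06-2X/6-311+G(d,p), 16.0 kcal/mol at M06-2X/6-31G(d) and 19.2 kcal/mol at ωB97M-V/def2-TZVP. As shifts against the geometry's own level, set against B3LYP-D3(BJ)/def2-SVP, B3LYP/6-31G(d)//B3LYP-D3(BJ)/def2-SVP raises the barrier, counted from the separated molecules, by 5.5 kcal/mol, both in electronic energy in the gas phase. Next in the set, set against B3LYP-D3(BJ)/def2-SVP, M06-2X/6-31G(d)//B3LYP-D3(BJ)/def2-SVP raises the barrier, counted from the separated molecules, by 3.6 kcal/mol, both in electronic energy in the gas phase. With the bigger basis, set against B3LYP-D3(BJ)/def2-SVP, M06-2X/6-311+G(d,p)//B3LYP-D3(BJ)/def2-SVP raises the barrier, counted from the separated molecules, by 5.7 kcal/mol, both in electronic energy in the gas phase.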